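In the reactant `[H]/N=[C:6](/N)[NH:9][CH2:5][N:8](C)C` a methylene carbon, C5, links two nitrogens. N8 bears two methyl groups. N9 bears one hydrogen and is bonded to C6, the central carbon of a guanidine unit that also holds an amino group and an imino group. The products are `[NH:9]=[CH2:5]` and `[H]/N=[C:6](/N)[N:8](C)C`. Setting the two sides next to each other shows what has to change: N8-C6 forms, N9-C6 breaks, C5-N8 breaks, and C5-N9 rises to a double bond. The dimethylamino group thus takes the place of N9 on the guanidine carbon, and the methylene carbon keeps N9 alone. The four reacting atoms C5, N8, C6 and N9 form a ring of four atoms at the transition state. Three questions are open. How close has N8 come to C6 at the saddle point? How long are the two breaking bonds there? Which of the changing bonds has come further than the others?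

Bond orders (Wiberg, IAO basis) and IAO charges are ours, at B3LYP-D3(BJ)/def2-SVP on the geometries of the RGD1 data set. The saddle point and the energies are that set's own: electronic energies at B3LYP-D3/TZVP in the gas phase, each side as the set optimised it, each molecule on its own. The set assigned the saddle point to this reaction with a trained classifier, and it reports no path followed from it at a DFT level.

The optimised saddle point has 1.64 Å for N8-C6 and 2.12 Å for N9-C6 and 1.59 Å for C5-N8 at the transition state. Each bond's share of its change in bond order puts the three bonds on a common scale. On the new bond to the guanidine carbon, N8-C6 has made 64% of its change in bond order. For the two breaking bonds, N9-C6 has made 72% of its change in bond order, whereas C5-N8 has made 23% of its change in bond order. On the bond between the methylene carbon and the dimethylamino nitrogen: at the transition state, C5-N8 is less advanced than N9-C6, and at the transition state, N8-C6 is further along than C5-N8. How evenly is the change spread over the ring? The analysis yields a synchronicity of 0.72 at the transition state, and the three forming and breaking bonds have made 53% of their change in bond order on average at the transition state. As to which side the saddle point looks like, the transition state is central.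

How high does this four-atom ring stand in energy? The calculation finds a 64.2 kcal/mol barrier above the reactant. The comparison of the two sides comes out as a 21.5 kcal/mol reaction energy. For the way back, the addition of the two products to each other, there remains a reverse barrier of 42.7 kcal/mol above the separate products.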